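`C=C[C:4]#[N+:6][O-:2].c1coc([C:8]#[N:1])n1>>C=C[c:4]1[n:6][o:2][c:8](-c2ncco2)[n:1]1`

`C=C[C:4]#[N+:6][O-:2].COC[C:8]#[N:1]>>C=C[c:4]1[n:6][o:2][c:8](COC)[n:1]1`

Read from left to right, both reactions drawn here are of one class: each is a 1,3-dipolar cycloaddition of a nitrile oxide to a cyano group.

The oxazol-2-yl member and the methoxymethyl member share one dipole, the vinyl nitrile oxide, a chain in which the vinyl group is attached to C4, C4 is triple-bonded to the positively charged N6, and N6 carries the negatively charged O2. They also share the reacting unit of the partner, a cyano group with C8 triple-bonded to N1. In each reaction two new bonds form, C4-N1 and O2-C8: the carbon end of the nitrile oxide joins the nitrogen of the cyano group, and its oxygen end joins the cyano carbon. No bond is drawn as breaking: C4-N6 and N1-C8, triple bonds in the reactants, stand as bonds of a ring in the products. The one group that is changed sits on C8, an atom that gains the new bond to O2. In the oxazol-2-yl member it is an oxazole ring, a five-membered ring with one oxygen and one nitrogen, attached through the carbon between these two. In the methoxymethyl member it is a methylene attached to C8 and bearing a methoxy group. Each product is a five-membered ring of O2, N6, C4, N1 and C8, with the vinyl group on C4 and the changed group on C8.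

The numbers compared are electronic energies at B3LYP-D3(BJ)/def2-SVP; no structure is optimised anew in the solvent model: the geometries are the gas-phase ones; a barrier means, for both members, the height above the separated molecules; gaps of 1.0 kcal/mol or less are left uncalled. In the gas phase the calculation gives 9.1 kcal/mol for the oxazol-2-yl member and 7.3 kcal/mol for the methoxymethyl member; between the two lies a gap of 1.8 kcal/mol, the methoxymethyl member being the lower. For the oxazol-2-yl member the barrier in a conductor-like polarizable continuum model of acetonitrile is 11.8 kcal/mol, for the methoxymethyl member it is 11.6 kcal/mol: 0.2 kcal/mol apart, and so too close to call. Set against the gas phase, the conductor-like model of acetonitrile moves the oxazol-2-yl member's barrier by +2.7 kcal/mol and the methoxymethyl member's by +4.3 kcal/mol; the gap, the methoxymethyl member's barrier less the oxazol-2-yl member's, goes from -1.8 kcal/mol to -0.2 kcal/mol: a move of 1.6 kcal/mol. Taking the counted pairs of the class together, 60 pairs of 45 reactions, the sizes of the moves have these medians: 4.0 kcal/mol for a barrier, 0.2 kcal/mol for a gap; for eight of ten gaps the move is 0.7 kcal/mol or less; among the 44 pairs with a called gap in the gas phase the order is the same in the conductor-like model of acetonitrile for 38, the other way round for none and too close to call for 6; the count takes in this pair too. Should a further pair of this class come up, what the gap is in the gas phase serves as the estimate in the conductor-like model of acetonitrile, and eight of ten stay within 0.7 kcal/mol of that; a barrier by itself moves by 4.0 kcal/mol in the median, at least twice as far as a gap (0.2 kcal/mol); what is counted is what the change of medium does to a pair's gap, not the error of the continuum model. This pair's own move of the gap, 1.6 kcal/mol, lies beyond the 0.7 kcal/mol that covers eight cases of ten; the methoxymethyl member has the lower barrier in the gas phase; in the conductor-like model of acetonitrile the two are too close to call.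

How often such an estimate holds was counted on some computed cases of the class; for further cases it may hold less often.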